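Here is today's step, so read it with me: `CC(=O)c1ccc([C@:7]2(C)[CH2:9][C:4](=O)[O:6]2)cc1>>CC(=O)c1ccc([C:7](C)=[CH2:9])cc1.O=[C:4]=[O:6]`. The forecaster thought first of C7. Look at what that carbon carries: a methyl group, the aryl ring, and bonds to O6 and C9. Those atoms and C4 make up a four-membered ring, and an acetyl group stands para to C7 on the aryl ring. The step drawn here, read from left to right, is a loss of carbon dioxide from a beta-lactone ([2+2] cycloreversion to an alkene). Reading across the arrow, C9-C4 breaks and C7-O6 breaks, while C9-C7 rises to a double bond and O6-C4 rises to a double bond inside the carbon dioxide.

What would someone with only the drawing say? The forecaster reasoned that stretching C7-O6 would place positive character on a tertiary, benzylic centre. It thought the aryl ring would stabilise that centre by conjugation. It argued that the departing oxygen would be stabilised inside an incipient carboxylate-like fragment. The forecaster concluded that C7-O6 would be quite long at the transition state, essentially broken. C9-C4 should be stretched only moderately, with the carbon dioxide fragment starting to straighten. And the overall look of that transition state? The forecaster pictured one bond nearly gone, the other partly extended and the new double bond partly formed. It concluded that the transition state would be central overall. How high should the barrier be? The forecaster reasoned that the para acetyl group would withdraw electrons and reduce the aryl stabilisation of that charge. It expected the barrier to go up a little for that reason, with the methyl group sharing the cation character.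

Now let the calculation speak, beginning with the carbon-oxygen bond. In the calculation you meet a C7-O6 distance of 1.48 Å at the reactant end of the path and then a C7-O6 distance of 2.23 Å at the transition state. The forecast of 2.10 Å for C7-O6 came out 0.13 Å too short, which counts as a hit. What about the carbon-carbon bond of the ring? The same path carries a C9-C4 distance of 1.52 Å at the reactant end of the path over to a C9-C4 distance of 1.73 Å at the transition state. On that length, the forecast of 1.90 Å for C9-C4 came out 0.17 Å too long.

What moves at the saddle point? The optimised structure has a single imaginary frequency of 708i cm-1. C9-C4 makes up 67% of the stretching of the two breaking bonds in the imaginary mode, while C7-O6 makes up 33% of the stretching of the two breaking bonds in the imaginary mode.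

Let us turn from distances to electrons. By bond order is meant the Wiberg bond order in the IAO basis, by charge the IAO charge, at B3LYP-D3(BJ)/def2-SVP. How far has each bond come? The two breaking bonds show a C7-O6 bond order of 0.15 at the transition state and a C9-C4 bond order of 0.63. Beside them stand a C9-C7 bond order of 1.20 and an O6-C4 bond order of 1.48. C7-O6 stands at 83% of its change in bond order, and C9-C4 stands at 33% of its change in bond order. And the sequence along the path? Along the path the bonds change in one stage, and along the path C7-O6 changes before C9-C4. On average the two breaking bonds stand at 58% of their change in bond order at the transition state. You can also read off a synchronicity of 0.58 at the transition state. The blind forecast that the transition state would be central holds: this is a central transition state.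

That leaves the energy. How high is the climb? The level is ωB97M-V/def2-TZVP//B3LYP-D3(BJ)/def2-SVP in the gas phase and the energies are given in electronic energy, unless something else is named; a barrier is counted from the minimum at the reactant end of the path. The step as a whole has a reaction energy in electronic energy between the minima at the two ends of the path at ωB97M-V/def2-TZVP//B3LYP-D3(BJ)/def2-SVP in the gas phase that comes to -11.0 kcal/mol. What does a continuum around the molecule do? Going from the gas phase to a conductor-like polarizable continuum model of toluene at B3LYP-D3(BJ)/def2-SVP, in electronic energy, lowers the barrier, counted from the reactant at its lowest located minimum, by 2.7 kcal/mol. Going from the gas phase to a conductor-like polarizable continuum model of acetonitrile at B3LYP-D3(BJ)/def2-SVP, in electronic energy, lowers the barrier, counted from the reactant at its lowest located minimum, by 5.3 kcal/mol. And the barrier itself, across the functionals? On the geometries optimised at B3LYP-D3(BJ)/def2-SVP, the saddle point's and those of the minima on both sides, the barrier in electronic energy above the minimum at the reactant end of the path in the gas phase comes to 32.6 kcal/mol at B3LYP-D3(BJ)/def2-SVP, 38.8 kcal/mol at M06-2X/6-311+G(d,p), 37.8 kcal/mol at PBE0-D3(BJ)/def2-SVP, 37.3 kcal/mol at ωB97X-D/def2-TZVP and 38.5 kcal/mol at ωB97M-V/def2-TZVP. The blind forecast of 36.0 kcal/mol for the barrier in electronic energy above the minimum at the reactant end of the path at ωB97M-V/def2-TZVP//B3LYP-D3(BJ)/def2-SVP in the gas phase came out 2.5 kcal/mol too low.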